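Consider the step `C1N([C@H](c2ncc(-c3ccccc3)s2)CC1)C(N(C[CH:1]=[CH2:9])c1c(ccc([c:7]1)C)C)=O>>C1[C@@H:1]([c:7]2c(N1C(=O)N1CCC[C@H]1c1ncc(-c3ccccc3)s1)c(C)ccc2C)[CH2:9]`. C7 is an aryl carbon that carries the radical and no hydrogen. One of its ring neighbours bears a methyl group and the other bears the nitrogen. That nitrogen holds the allyl group, whose methylene links it to C1, and C1 is double-bonded to the terminal carbon C9. The third substituent on the nitrogen is a urea carbonyl group, which leads to a pyrrolidine ring; the stereocentre of that ring carries a phenyl-substituted thiazole.

This is a five-membered ring closure by an aryl radical onto an allyl group.

In the drawn structures, C1-C7 forms and C9-C1 falls to a single bond. No bond is drawn as breaking. In the product, C9 is a methylene carbon bearing the radical, attached to C1 of the new ring.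

Two questions about the geometry are open. How close are C1 and C7 in the transition state, and how much has the double bond between C1 and C9 lengthened there?

The alkene carbons of the reactant sit with C9-C1 measuring 1.32 Å at the reactant end. The closing geometry has C1-C7 measuring 2.31 Å in the transition structure, beside C9-C1 of length 1.35 Å in the transition structure. The new ring carries C1-C7 measuring 1.53 Å at the product end, alongside C9-C1 at 1.49 Å at the path's product end.

How high is the barrier to this closure, and where does the step lie in energy? The measure is gas-phase electronic energy, from the minimum on the reactant side. Geometries and energies come from OrbMol v2, a neural network potential. The calculation gives a barrier of 5.7 kcal/mol for the closure. For the step as a whole, it gives a -32.2 kcal/mol reaction energy, between the two end minima. The barrier rests on a single starting conformer. The potential was fitted to ωB97M-V in def2-TZVPD.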